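`C[C:7](=[CH2:1])[C:2](c1ccc([N+](=O)[O-])cc1)=[N+:5]=[N-:8]`

What do the structures actually show, before any energy is named? The diazo carbon C2 carries the nitrophenyl ring and the nitrogen pair N5 and N8. Its neighbour C7 carries a methyl group and the methylene end C1. The step as drawn is `C[C:7](=[CH2:1])[C:2](c1ccc([N+](=O)[O-])cc1)=[N+:5]=[N-:8]>>C[C:7]1=[C:2](c2ccc([N+](=O)[O-])cc2)[N:5]=[N:8][CH2:1]1`. C1-N8 forms, C7-C2 gains double-bond character and C1-C7 drops to a single bond. The product holds a five-membered ring. The step drawn here, read from left to right, is a 1,5-electrocyclisation of a vinyldiazo compound to a 3H-pyrazole.

What could be expected from the drawing alone? The forecaster reasoned that the closure would be a concerted pericyclic step with only a conformational requirement. It reasoned that the methyl group would be too small to hinder the ring closure. The forecaster expected the nitrophenyl group to stabilise the reactant and to push the barrier up a little. The forecaster thought N8 would remain a good nucleophile toward the alkene end. The forecaster reasoned that a new carbon-nitrogen bond would replace weaker bonding of the diazo unit. It expected the aryl ring to stay conjugated with the new ring double bond and the azo group. It thought the methylene in the ring would limit the gain, and it expected a downhill step.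

How high is the climb, and by what convention is it counted? The convention has to come first: unless something else is named, an energy here is an electronic energy at ωB97M-V/def2-TZVP on geometries from B3LYP-D3(BJ)/def2-SVP in the gas phase, and a barrier is counted from the reactant at its lowest located minimum. The calculation puts the saddle point at a barrier of 25.2 kcal/mol in electronic energy above the reactant at its lowest located minimum at ωB97M-V/def2-TZVP//B3LYP-D3(BJ)/def2-SVP in the gas phase. The blind forecast of 23.0 kcal/mol for the barrier in electronic energy above the reactant at its lowest located minimum at ωB97M-V/def2-TZVP//B3LYP-D3(BJ)/def2-SVP in the gas phase lies 2.2 kcal/mol under the calculated value.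

Is that the only figure a careful reader needs? Zero-point energy is the vibrational energy that a molecule keeps even at absolute zero. Including it gives a barrier of 24.4 kcal/mol in electronic energy with zero-point energy above the reactant at its lowest located minimum at ωB97M-V/def2-TZVP//B3LYP-D3(BJ)/def2-SVP in the gas phase. Enthalpy comes next, with a barrier of 23.8 kcal/mol in enthalpy above the reactant at its lowest located minimum at ωB97M-V/def2-TZVP//B3LYP-D3(BJ)/def2-SVP in the gas phase.

What does free energy say? The harmonic treatment gives a barrier of 25.4 kcal/mol in free energy (harmonic, 1 atm) above the reactant at its lowest located minimum at ωB97M-V/def2-TZVP//B3LYP-D3(BJ)/def2-SVP in the gas phase. Treating the low modes after Grimme brings a barrier of 25.1 kcal/mol in free energy (low modes after Grimme, 1 atm) above the reactant at its lowest located minimum at ωB97M-V/def2-TZVP//B3LYP-D3(BJ)/def2-SVP in the gas phase. And the standard state? The change of state brings a barrier of 25.4 kcal/mol in free energy (harmonic, 1 M) above the reactant at its lowest located minimum at ωB97M-V/def2-TZVP//B3LYP-D3(BJ)/def2-SVP in the gas phase, and the Grimme treatment brings a barrier of 25.1 kcal/mol in free energy (low modes after Grimme, 1 M) above the reactant at its lowest located minimum at ωB97M-V/def2-TZVP//B3LYP-D3(BJ)/def2-SVP in the gas phase.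

From where should the count begin? The minimum at the reactant end of the path is a starting point of its own. Counted from it, the step has a barrier of 24.4 kcal/mol in electronic energy above the minimum at the reactant end of the path at ωB97M-V/def2-TZVP//B3LYP-D3(BJ)/def2-SVP in the gas phase.

Where does the step lead? The step has a reaction energy of -16.8 kcal/mol in electronic energy between the minima at the two ends of the path at ωB97M-V/def2-TZVP//B3LYP-D3(BJ)/def2-SVP in the gas phase. The path shows a reaction energy of -11.1 kcal/mol in electronic energy between the minima at the two ends of the path at B3LYP-D3(BJ)/def2-SVP in the gas phase. The calculation gives a reaction energy of -16.0 kcal/mol in electronic energy between the separate, relaxed molecules of the two sides at ωB97M-V/def2-TZVP//B3LYP-D3(BJ)/def2-SVP in the gas phase. The blind forecast of -24.0 kcal/mol for the reaction energy in electronic energy between the separate, relaxed molecules of the two sides at ωB97M-V/def2-TZVP//B3LYP-D3(BJ)/def2-SVP in the gas phase lies 8.0 kcal/mol under the calculated value.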